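The bonds that have to be made and broken are named by the atom labels of this drawing: `Cc1ccc[n:5]c1.C1CC1[C:8](=[O:9])[O:6][OH:7]>>Cc1ccc[n+:5]([O-:7])c1.C1CC1[C:8]([OH:9])=[O:6]`. The step drawn here, read from left to right, is an oxidation of a pyridine at nitrogen to its N-oxide by a peracid.

N5-O7 and H7-O9 are the new bonds of the product side, and O7-H7 and O7-O6 are gone from it. Two molecules stand on the reactant side. One is a pyridine, a six-membered ring carrying a methyl group. N5 is its ring nitrogen, uncharged as drawn and bearing no hydrogen, and one ring carbon lies between N5 and the carbon that holds the methyl group. The other molecule is a peracid, in which a three-membered carbon ring bears the peroxy acid group. In that group C8 holds O9 by a double bond and O6 by a single bond. O6 is joined to O7, the end oxygen of the peroxy chain, and O7 carries H7.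

Two molecules stand on the product side as well. One is the oxide of the pyridine: O7 is the single oxygen on N5, the drawing gives N5 a formal plus charge and O7 a formal minus charge, and the molecule as a whole is neutral. The other is the carboxylic acid of the three-membered ring. The former H7 now stands on O9, and O6 is the carbonyl oxygen of the acid. C8-O9 drops to a single bond, and O6-C8 rises to a double bond.

The two reaction energies told here are taken between the separate, relaxed molecules of the two sides, as the product side's energy less the reactant side's; throughout this class two molecules become two others; the geometries, the harmonic frequencies and the energies all come from one level, B3LYP-D3(BJ)/def2-SVP in the gas phase; 298.15 K, every species an ideal gas at 1 atm; the entropy term means minus the temperature times the entropy of the product side less that of the reactant side, so lost entropy shows as a plus. A correction of +0.8 kcal/mol leads from this step's reaction energy of -26.1 kcal/mol in electronic energy to -25.3 kcal/mol in free energy. By itself the entropy term is +0.3 kcal/mol: no molecule is gained or lost, so almost none of the free motion becomes vibration, or vibration free motion; the remaining +0.5 kcal/mol of the correction comes from zero-point energy and thermal enthalpy. Taking every class together, over 2,488 computed steps in which two molecules become two others, none larger than 24 non-hydrogen atoms, the median correction is +1.9 kcal/mol, four in five from -0.1 kcal/mol to +3.9 kcal/mol; for a similar step of a class not counted here the rule by the count of molecules lets the electronic reaction energy stand as the estimate; margin 3.9 kcal/mol. A step run backwards has the opposite correction, though, so that estimate holds only for steps like those counted. In this class by itself 58 steps are counted: a median correction of +1.0 kcal/mol, with four in five from +0.8 kcal/mol to +1.7 kcal/mol; this step lies at the lower end of that range. The reaction energy in free energy of a further step of this class is estimated as its electronic reaction energy plus 1.0 kcal/mol, the margin being 0.7 kcal/mol, which is that range's greatest distance from the median and holds at least four in five of the counted corrections; both margins are on the correction between the two kinds of energy, neither on the level's own error; a class whose margin is over half of its median (0.7 kcal/mol on 1.0 kcal/mol) settles the correction's sign in four cases of five and leaves its size between +0.8 kcal/mol and +1.7 kcal/mol: the sign carries over, the amount does not. Worked on this step, the rule by the count of molecules keeps -26.1 kcal/mol; the calculation has -25.3 kcal/mol; the two lie 0.8 kcal/mol apart, inside the count's margin of 3.9 kcal/mol. The class's rule, worked likewise: -26.1 kcal/mol plus 1.0 kcal/mol gives -25.1 kcal/mol, and that lies 0.2 kcal/mol from the computed -25.3 kcal/mol, inside the class's margin of 0.7 kcal/mol; here the class's rule comes nearer.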